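Reading the drawing `CC(C)(C)[N+:6]([BH3-:3])=[C:9](C)C>>CC(C)(C)[N:6]([BH2:3])[CH:9](C)C`, a tert-butyl group sits on N6, two methyl groups sit on C9, and three hydrogens, H3 among them, sit on B3.

As drawn, from left to right, this step is a hydride shift from boron to carbon in the Lewis adduct of a borane and an imine.

The step starts from the Lewis adduct of the borane and the imine, and the B-N bond stays; the saddle point and the path are computed here for that adduct alone, in the gas phase.

In the adduct, N6 carries a formal positive charge, B3 carries a formal negative charge, and N6 is joined to C9 by a double bond. H3 leaves B3 and passes to C9: the B3-H3 bond breaks and the H3-C9 bond forms. The C9-N6 bond drops to a single bond. In the product, C9 bears two methyl groups and the former H3, an isopropyl group on N6. B3 bears two hydrogens, and neither N6 nor B3 carries a formal charge.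

One level serves throughout, B3LYP-D3(BJ)/def2-SVP, and the energies are electronic; a barrier is counted from the reactant at its lowest located minimum; the geometries are those optimised in the gas phase, and a solvent model enters by single-point energies on them.

From the gas phase to a conductor-like polarizable continuum model of acetonitrile this step's barrier goes from 21.2 kcal/mol to 24.2 kcal/mol, a shift of +3.0 kcal/mol with the change of medium.

With 108 steps of this class counted, the same change of medium shifts the barrier by +2.7 kcal/mol in the median, and by +1.9 kcal/mol to +3.3 kcal/mol in eight of ten; this step belongs to those counted and lies within that span.

As for a further step of this class, its barrier in the gas phase plus 2.7 kcal/mol stands for the one in the conductor-like model of acetonitrile, in most cases within 0.8 kcal/mol (so far does the span reach from its median); the margin takes up the spread of the shift: how near a continuum model comes to a real solvent is another matter.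

Carried out on this step, the rule gives 21.2 kcal/mol plus 2.7 kcal/mol, that is 23.9 kcal/mol; the calculation in the conductor-like model of acetonitrile gives 24.2 kcal/mol; the two lie 0.3 kcal/mol apart, inside the margin; with nothing added the gap would be 3.0 kcal/mol.

How often such an estimate holds was counted on some computed cases of the class; for further cases it may hold less often.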